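Student: What is the barrier of this cycloaddition, and how can one saddle point carry several values?

Tutor: Begin with the bonds. In `C=CC[N+:2](=[CH2:5])[O-:7].N#C[C:1](C#N)=[CH2:4]>>C=CC[N:2]1[CH2:5][C:1](C#N)(C#N)[CH2:4][O:7]1` two new bonds close a ring: C5-C1 forms and O7-C4 forms. C5-N2 drops to a single bond, and C1-C4 drops to a single bond as well. The partners are `C=CC[N+:2](=[CH2:5])[O-:7]`, with a formal positive charge on N2 and a formal negative charge on O7, and `[CH2:4]=[C:1](C#N)C#N`, where C1 bears both cyano groups and C4 is a methylene end. At the transition state the reacting atoms form a ring of five atoms, and the product is `C=CCN1CC(C#N)(C#N)CO1`.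

How high is the climb to that saddle point? From where is it counted? What does each method make of it on the same geometries? An energy needs a convention to be readable: the level is ωB97M-V/def2-TZVP//B3LYP-D3(BJ)/def2-SVP in the gas phase and the energies are given in electronic energy, unless something else is named; a barrier is counted from the separated molecules.

With that said, the calculation finds a barrier of -3.1 kcal/mol in electronic energy above the separated molecules at ωB97M-V/def2-TZVP//B3LYP-D3(BJ)/def2-SVP in the gas phase. Is there a second starting point for the count? With the other zero, the same saddle point shows a barrier of 7.1 kcal/mol in electronic energy above the complex of the two partners at ωB97M-V/def2-TZVP//B3LYP-D3(BJ)/def2-SVP in the gas phase.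

How far apart do the two zeros lie at the level of the geometry itself? Here counted from the complex of the two partners the barrier in electronic energy at B3LYP-D3(BJ)/def2-SVP in the gas phase is 13.5 kcal/mol higher than counted from the separated molecules. Keep basis-set superposition in mind: with a double-zeta basis, partners that sit close use each other's basis functions, so the complex and the saddle point both come out a few kcal/mol too low relative to the separated molecules.

Now keep the structures and change the method. Side by side, with the saddle point and the minima on both sides kept as optimised at B3LYP-D3(BJ)/def2-SVP, the barrier in electronic energy above the separated molecules in the gas phase comes to -6.2 kcal/mol at B3LYP-D3(BJ)/def2-SVP, 1.7 kcal/mol at B3LYP/6-31G(d), -1.1 kcal/mol at B3LYP-D3(BJ)/def2-TZVP, -2.4 kcal/mol at ωB97X-D/6-311+G(d,p) and -3.1 kcal/mol at ωB97M-V/def2-TZVP. As shifts against the geometry's own method, set against B3LYP-D3(BJ)/def2-SVP, B3LYP/6-31G(d)//B3LYP-D3(BJ)/def2-SVP raises the barrier, counted from the separated molecules, by 7.9 kcal/mol, both in electronic energy in the gas phase. Next, set against B3LYP-D3(BJ)/def2-SVP, B3LYP-D3(BJ)/def2-TZVP//B3LYP-D3(BJ)/def2-SVP raises the barrier, counted from the separated molecules, by 5.1 kcal/mol, both in electronic energy in the gas phase. Then, set against B3LYP-D3(BJ)/def2-SVP, ωB97X-D/6-311+G(d,p)//B3LYP-D3(BJ)/def2-SVP raises the barrier, counted from the separated molecules, by 3.8 kcal/mol, both in electronic energy in the gas phase.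

What remains is the medium. For acetonitrile, going from the gas phase to a conductor-like polarizable continuum model of acetonitrile at B3LYP-D3(BJ)/def2-SVP, in electronic energy, raises the barrier, counted from the separated molecules, by 1.8 kcal/mol, while going from the gas phase to the SMD (solvation model based on density) continuum model of acetonitrile at B3LYP-D3(BJ)/def2-SVP, in electronic energy, moves the barrier, counted from the separated molecules, by 0.2 kcal/mol, which counts as about the same. For toluene, going from the gas phase to a conductor-like polarizable continuum model of toluene at B3LYP-D3(BJ)/def2-SVP, in electronic energy, moves the barrier, counted from the separated molecules, by 0.8 kcal/mol, which counts as about the same, and going from the gas phase to the SMD (solvation model based on density) continuum model of toluene at B3LYP-D3(BJ)/def2-SVP, in electronic energy, moves the barrier, counted from the separated molecules, by 0.3 kcal/mol, which counts as about the same.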